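What could the forecaster see? It had the structures, the bonds that change, the level and the medium, and it saw no number of the calculation.

The step is this: `N1(C(OC(C)(C)C)=O)Cc2c(C1)[c:2]([Cl:3])n(c2C(NCc1ccccc1OCC(C)C)=O)C.c1c[n-:5]cc1>>c1c(c(CNC(c2n(C)[c:2](c3c2CN(C3)C(OC(C)(C)C)=O)-[n:5]2cccc2)=O)ccc1)OCC(C)C.[Cl-:3]`. The drawing shows an attack by an anion at an aromatic carbon that bears a halogen. Two bonds change: C2-N5 forms and C2-Cl3 breaks.

What would the forecaster make of the ring under attack? The forecaster reasoned that a pyrrole ring would be a poor host for extra negative charge. It reasoned that only the amide carbonyl and the chlorine on C2 would give real help. The forecaster judged that the pyrrolide would be a modest nucleophile, since its charge should be delocalised over a ring.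

What would that mean for the barrier? In the gas phase the bare anion should bind firmly to the amide hydrogen, and the forecaster reasoned that this binding would have to be given up or reorganised to reach C2. The forecaster concluded that both factors would raise the barrier. It reasoned that the favourable loss of chloride and a diffuse charge would keep the barrier from being extreme.

What would the two changing bonds look like at the transition state? The forecaster reasoned that a poorly activated ring would need substantial loss of the leaving group before the new bond could benefit. It expected C2-Cl3 to be strongly stretched, and C2-N5 should remain clearly longer than in the product.

How large is the barrier? A neural network potential named OrbMol v2 supplied both geometries and energies. The zero is the complex of the two partners, with gas-phase electronic energy. The computation shows a 17.3 kcal/mol barrier; the blind forecast of 33.0 kcal/mol for the barrier proved 15.7 kcal/mol too high. The step as a whole comes with a -31.3 kcal/mol reaction energy, from one end of the path to the other, with the products together as one complex. The barrier counts from one arrangement and conformer of the partners, and a lower one may exist.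

What of the bond between the ring carbon and the pyrrolide nitrogen? The charges and the Wiberg bond orders stem from GFN2-xTB. The product has a C2-N5 distance of 1.40 Å at the path's product end. The calculation returns a bond order of 0.39 for C2-N5 in the transition structure. Beside it stands C2-N5 at 1.96 Å in the transition structure; the forecast of 1.85 Å for C2-N5 lay 0.11 Å too short.

The next question is C2-Cl3, the bond to chlorine. The reactant has C2-Cl3 of length 1.71 Å at the reactant end. Computed for this bond is a bond order of 0.90 for C2-Cl3 at the transition state. With it goes C2-Cl3 at 1.78 Å at the saddle point; the forecast of 2.22 Å for C2-Cl3 was 0.44 Å too long. The potential approximates ωB97M-V/def2-TZVPD. The energy of the saddle point was lowered by three tenths of a kcal/mol, a shift fitted to DFT on like steps.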